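`CC[C:6]#[N+:2][O-:1].CO[C:8]1=[CH:4]CCC1=O`

Ring of five atoms at the transition state: C6, N2 and O1 from one molecule, C4 and C8 from the other. These five are where everything happens, so notes start there. The whole thing as drawn: `CC[C:6]#[N+:2][O-:1].CO[C:8]1=[CH:4]CCC1=O>>CC[C:6]1=[N:2][O:1][C@H:4]2CCC(=O)[C@@:8]12OC`.

Molecule one, `CC[C:6]#[N+:2][O-:1]`, is propanenitrile oxide. Its reacting part is a chain of three atoms, C6, N2, O1, with a triple bond between C6 and N2, a positive formal charge on N2 and a negative one on O1. The one substituent on that chain is an ethyl group, on C6. O1 is terminal and carries nothing.

Molecule two, `CO[C:8]1=[CH:4]CCC1=O`, is a cyclopentenone: a five-membered carbon ring with a ketone and one ring double bond, between C8 and C4. C8 carries a methoxy group and is bonded to the ketone carbon. C4 carries one hydrogen and is bonded to a ring methylene. A second methylene links that one to the ketone carbon.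

What happens at these atoms: C6-C8 is a new bond and O1-C4 is a new bond, in the same step. C6-N2 drops to a double bond, and C8-C4 drops to a single bond. Nothing leaves; every atom of both molecules is still there in the product.

Product: `CC[C:6]1=[N:2][O:1][C@H:4]2CCC(=O)[C@@:8]12OC`. It has two five-membered rings sharing C4 and C8. One is the new isoxazoline ring of C6, N2, O1, C4 and C8, with the formal charges gone. The other is the original carbon ring, ketone intact. The ethyl group stays on C6. The methoxy group stays on C8, which now has four non-hydrogen neighbours: the methoxy oxygen, C6, C4 and the ketone carbon. C4 keeps its hydrogen and now bears O1.

31 reactions that we have computed ourselves make up a card of this reaction's class: each, as drawn, a 1,3-dipolar cycloaddition of a nitrile oxide to an alkene, each with a path that joins its two ends; all of them pair a nitrile oxide with a cyclic enone, and have 13 to 17 non-hydrogen atoms in all. A barrier counts from the separated molecules; all energies are electronic, at ωB97M-V/def2-TZVP//B3LYP-D3(BJ)/def2-SVP in the gas phase. The card's barriers have a median of 11.9 kcal/mol; eight of ten lie between 7.8 kcal/mol and 14.8 kcal/mol. As an estimate for a member left out, the median of the others has a mean absolute error of 2.2 kcal/mol; for 58% of the members it lies within two kcal/mol. For this reaction the estimate, the median of the other members, is 11.7 kcal/mol. Computed for this reaction itself, the barrier is 13.2 kcal/mol. Among the card's barriers this one lies inside the span that holds eight of ten. The estimate missed by 1.5 kcal/mol, too low; that is smaller than the card's mean error of 2.2 kcal/mol. At the saddle point, for C6-C8 the card's middle eight tenths run from 2.10 Å to 2.29 Å, the card's estimate is 2.20 Å, the calculated length 2.19 Å; for O1-C4 the card's middle eight tenths run from 2.11 Å to 2.58 Å, the card's estimate is 2.41 Å, the calculated length 2.11 Å. By how far its bonds have changed, this is an early transition state.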